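A: `C[CH2:8]O.[H]/[N:13]=[CH:3]/[N:2]=[C:12]=C>>C=[C:12](/[N:2]=[CH:3]\[NH2:13])[CH:8](C)O` is the first reaction, and `C[C:9](O)=[O:1].C[N:11](N)[C:6](=O)O>>C[C:9](O)([O:1][C:6](=O)O)[N:11](C)N` is the second reaction. Start with the named atoms of the first reaction. The smaller molecule is ethanol. Its C8 is the carbon that bears the hydroxyl group and the methyl group, and H8 is one of the two hydrogens on C8. The partner is a short open chain. N13 is a nitrogen with one hydrogen and a double bond to C3. C3 is a carbon with a hydrogen of its own, standing between two nitrogens. N2 is the nitrogen joined to C3 by a single bond and to C12 by a double bond. C12 is a carbon with two double bonds, one to N2 and one to a methylene end. Now the labels of the second reaction. Acetic acid supplies C9, its carboxyl carbon, which also bears a methyl group and a hydroxyl group, and O1, the doubly bonded oxygen on C9. The partner supplies N11, a nitrogen that bears a methyl group and an amino group, and C6, the carbon joined to N11, which bears a doubly bonded oxygen and a hydroxyl group.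

B: Take C8 and C12 next. Which bonds change around them?

A: C8-C12 forms, and ethanol's carbon is joined to the chain at C12. C8-H8 breaks in the same step, and N13-H8 forms, which hands H8 from carbon to nitrogen. Two bonds form and one breaks.

B: Follow the double bonds along the chain from N13 to C12.

A: Three bonds change order there. N13-C3 drops to a single bond, C3-N2 rises to a double bond, and C12-N2 drops to a single bond. The double bond to the methylene end stays on C12.

B: Count the ring through H8.

A: At the transition state the reacting atoms form a ring of six atoms: C8, H8, N13, C3, N2 and C12.

B: Describe N13 in the product.

A: N13 ends as an amino group on C3, with H8 beside the hydrogen it had from the start. C3 keeps its hydrogen and now carries the double bond to N2. C12 bears the methylene end, N2 and C8. C8 keeps its hydroxyl group, its methyl group and one hydrogen. The product is an open chain with no ring in it.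

B: Turn to N11 and C6, the pair joined in the partner of the second reaction.

A: N11-C6 breaks and N11-C9 forms. C6-O1 forms in the same step. C9-O1 drops to a single bond. Here too two bonds form and one breaks. At the transition state the reacting atoms form a ring of four atoms: N11, C9, O1 and C6.

B: Say what C9 carries in the product.

A: C9 ends with four single bonds: to its methyl group, its hydroxyl group, O1 and N11. O1 now bridges C9 and C6. C6 carries three oxygens: O1, the doubly bonded oxygen and the hydroxyl oxygen. N11 keeps its methyl group and its amino group, and its third bond now runs to C9.

B: The hydroxyl hydrogens on C9 and C6 stay where they are drawn. Set the changing bonds of the two reactions beside each other.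

A: Each reaction forms two bonds and breaks one, and neither product holds a ring. The first reaction builds a carbon-carbon bond and hands a hydrogen from carbon to nitrogen. The second reaction builds a carbon-oxygen bond and hands a nitrogen from one carbon to another. Side by side, in the first reaction a hydrogen is among the atoms whose bonds form or break, in the second reaction none is; both start from two molecules and end as one; the two are paired because their electronic barriers lie within 5.0 kcal/mol, their heavy atoms within three, they share no molecule and are not of one class. Each barrier is counted from the separated molecules; all stand at ωB97M-V/def2-TZVP on geometries from B3LYP-D3(BJ)/def2-SVP in the gas phase. Zero-point and thermal terms come from a frequency calculation at B3LYP-D3(BJ)/def2-SVP, at 298.15 K. The first reaction's barrier in kcal/mol: electronic energy 40.7; with zero-point energy 39.8; enthalpy 39.0; free energy (harmonic, 1 atm) 52.3; free energy (low modes after Grimme, 1 M) 50.6. The barrier of the second reaction, kind by kind, in kcal/mol: 40.7 (electronic energy), 41.5 (with zero-point energy), 40.4 (enthalpy), 55.9 (free energy, harmonic, 1 atm), 53.9 (free energy, low modes after Grimme, 1 M). At 298.15 K a move of the standard state from 1 atm to 1 M takes 1.9 kcal/mol (RT ln 24.46) off both free-energy barriers: two molecules become one saddle point in each reaction. What is left of the last step once the standard state is set aside, about +0.2 in the first reaction and about -0.2 kcal/mol in the second, is the low modes' treatment after Grimme. The two barriers, within 1.0 kcal/mol of each other in electronic energy, lie 3.3 kcal/mol apart in free energy (low modes after Grimme, 1 M), the second reaction's the higher. Zero-point energy changes the first reaction's barrier less the second's by -1.7, the step to enthalpy by +0.3, the step to free energy by -2.2 and the last step by +0.3 kcal/mol: -3.3 kcal/mol in all, from 0.0 kcal/mol in electronic energy to -3.3 kcal/mol in free energy (low modes after Grimme, 1 M); a plus raises the first reaction's barrier against the second's. No other step moves the gap as far as the step to free energy does; in 42 of every 100 pairs of this kind (a hydrogen at the changing bonds in one reaction alone; both from two molecules to one) chosen as this one is, computed alike, in which one step leads at all, the same step leads. Going from enthalpy to free energy (harmonic, 1 atm) moves the second reaction's barrier by +15.5 and the first reaction's by +13.3 kcal/mol: the second reaction's step is the higher by 2.2 kcal/mol. Of the first reaction's step of +13.3 kcal/mol from enthalpy to free energy (harmonic, 1 atm), translation gives +10.7, rotation +5.6, the vibrations -3.0 kcal/mol. Of the second reaction's step of +15.5 kcal/mol from enthalpy to free energy (harmonic, 1 atm), translation gives +10.9, rotation +6.3, the vibrations -1.7 kcal/mol. 1.3 kcal/mol from the vibrations and, the same way, 0.9 kcal/mol from the motion of whole molecules (translation and rotation) make up the gap between the two steps; the larger of the two differences comes from the vibrations in 17 of 100 pairs of this kind in which this step leads. The zero-point step is the lower where a hydrogen is among the atoms whose bonds form or break, as in 67 of 100 pairs of this kind; here every pair of the kind is counted, whichever step leads, and only the two zero-point steps are compared.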